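Acetoxymethyl member: `c1ccc([C:9]#[N+:4][S-:1])cc1.CC(=O)OCC[C:8]#[CH:5]>>CC(=O)OCC[c:8]1[s:1][n:4][c:9](-c2ccccc2)[cH:5]1`

Ethoxy member: `c1ccc([C:9]#[N+:4][S-:1])cc1.CCOC[C:8]#[CH:5]>>CCOC[c:8]1[s:1][n:4][c:9](-c2ccccc2)[cH:5]1`

The pair shown is made of two reactions of a single class: each time, from left to right as drawn, a 1,3-dipolar cycloaddition of a nitrile sulfide to an alkyne.

Same in both members: the left-hand side holds the nitrile sulfide, with atoms C9, N4 and S1 in a row, a phenyl group on C9, a formal plus on N4 and a formal minus on S1. Beside it stands a terminal alkyne: C5 is the end carbon, the one with the hydrogen, and C8 is the inner carbon. The right-hand side is a single molecule with a five-membered ring and no formal charges. Going round that ring, the atoms run S1, N4, C9, C5, C8 and back to S1.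

New on the right-hand side: C9-C5 and S1-C8. No pair of atoms bonded on the left-hand side is unbonded on the right-hand side. What goes is bond multiplicity: C9-N4 is drawn triple on the left-hand side and sits in the ring on the right-hand side, and the same is true of C5-C8.

Now the one changed group. In the acetoxymethyl member, C8 carries a methylene, and that methylene bears an acetoxymethyl group. In the ethoxy member, C8 also carries a methylene, and that methylene bears an ethoxy group. On the left-hand side, the changed group is therefore off the reacting atoms, with the methylene between it and C8. On the right-hand side its place is the same: on the methylene attached to ring atom C8, outside the ring.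

Structures are not part of the comparison: reactants and products are those optimised at B3LYP-D3(BJ)/def2-SVP for both levels; the four reaction energies are electronic energies, computed for the gas phase; reaction energies are ranked with their signs, the more negative being the lower, and not ranked at 1.0 kcal/mol or less apart; for both members the reaction energy is taken between the separate, relaxed molecules of the two sides, right-hand side less left-hand side.

For the reaction energy at B3LYP-D3(BJ)/def2-SVP the calculation returns -81.6 kcal/mol for the acetoxymethyl member and -80.5 kcal/mol for the ethoxy member; the difference comes to 1.1 kcal/mol, and the lower value belongs to the acetoxymethyl member.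

At ωB97M-V/def2-TZVP the acetoxymethyl member shows a reaction energy of -86.5 kcal/mol, the ethoxy member one of -85.9 kcal/mol; with a difference of 0.6 kcal/mol no lower member is named.

The ethoxy member's reaction energy less the acetoxymethyl member's equals the energy of an exchange on paper, in which the ethoxy member's reaction runs forwards and the acetoxymethyl member's backwards.

From B3LYP-D3(BJ)/def2-SVP to ωB97M-V/def2-TZVP, -4.9 kcal/mol is the shift of the acetoxymethyl member's reaction energy and -5.4 kcal/mol that of the ethoxy member's; the difference was +1.1 kcal/mol and becomes +0.6 kcal/mol: a change of 0.5 kcal/mol.

For this class the count runs over 434 pairs, which draw on 325 reactions: one reaction energy shifts by 6.5 kcal/mol and a pair's difference by 0.5 kcal/mol (median sizes); in eight pairs out of ten the difference changes by 1.1 kcal/mol at most; a lower member can be named at B3LYP-D3(BJ)/def2-SVP in 229 pairs: at ωB97M-V/def2-TZVP the same member is lower in 199, the other in 6, and the call is too close in 24; this pair is one of the pairs counted for the class.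

If a further pair from the class is to be judged, take the difference at ωB97M-V/def2-TZVP to be its value at B3LYP-D3(BJ)/def2-SVP: within 1.1 kcal/mol of that value eight times out of ten; the ranking is kept in 199 of 229 ranked pairs; for a single reaction energy the median shift is 6.5 kcal/mol: at least twice a difference's 0.5 kcal/mol; what is measured is the change of level, not the error of either level.

The rule, applied to this pair, misses by 0.5 kcal/mol, within the 1.1 kcal/mol allowed; at B3LYP-D3(BJ)/def2-SVP the lower reaction energy belongs to the acetoxymethyl member; at ωB97M-V/def2-TZVP the call is too close.

How often such an estimate holds was counted on some computed cases of the class; for further cases it may hold less often.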